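Where between its two end structures does the transition state of this step lie, and how high does it stand? The step is drawn as `CC[S@@:2](=O)[O:8][CH2:1][C:6]#[C:5]CC(C)C>>CC[S:2](=O)(=[O:8])[C:5](CC(C)C)=[C:6]=[CH2:1]`. The step drawn here, read from left to right, is a [2,3] rearrangement of a propargyl sulfinate to an allenyl sulfone.

On the left, S2 carries an ethyl group, a doubly bonded oxygen and O8, and O8 links the sulfur to the methylene carbon C1. C1 is joined to C6, and C6 is triple-bonded to C5, which bears the isobutyl group. On the right, S2 carries the same ethyl group and two doubly bonded oxygens, and it is joined directly to C5. The carbons C5, C6 and C1 now make up the allene, with the isobutyl group still on C5. One new bond is needed: C5-S2 forms. One old bond has to go: C1-O8 breaks. The other changes fall on atoms that stay joined as drawn: C5-C6 drops to a double bond, C6-C1 rises to a double bond, and O8-S2 rises to a double bond.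

At the transition state the reacting atoms form a ring of five atoms: S2, O8, C1, C6 and C5. How long are the forming and breaking bonds in that ring? The saddle point shows C5-S2 at 2.28 Å and C1-O8 at 1.88 Å at the transition state. For scale, the calculation has C1-O8 measuring 1.43 Å at the reactant end of the path and C5-S2 measuring 1.82 Å at the product end of the path.

How far has each bond come? Here charges are IAO charges and bond orders are Wiberg bond orders in the IAO basis. C5-S2 has covered 45% of the way to its product bond order at the transition state, and C1-O8 has covered 49% of the way to its product bond order. Across both, on average the two forming and breaking bonds stand at 47% of their change in bond order, and this is a central transition state. Does the path break into separate events? In the calculation, along the path the bonds change in one stage.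

What has become of the bonds that only change their order? The carbon chain has C6-C1 with a bond order of 1.40 at the transition state and C5-C6 with a bond order of 2.27, and the sulfur side has O8-S2 with a bond order of 0.96.

How does charge shift on the two heteroatoms of the ring? The computed charge goes from -0.57 e on O8 at the reactant end of the path to -0.72 e on O8 at the transition state. At sulfur the values are 1.22 e on S2 at the reactant end of the path and 1.48 e on S2 at the transition state.

How high is the climb? Energies are given in electronic energy at B3LYP-D3(BJ)/def2-SVP in the gas phase and a barrier is counted from the minimum at the reactant end of the path, unless something else is named. The calculation gives a barrier of 33.8 kcal/mol above the minimum at the reactant end of the path, in electronic energy at B3LYP-D3(BJ)/def2-SVP in the gas phase.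

Where does the step end? It closes with a reaction energy that comes to -0.4 kcal/mol between the minima at the two ends of the path, in electronic energy at B3LYP-D3(BJ)/def2-SVP in the gas phase. A basis as small as def2-SVP describes oxidised sulfur poorly. On the same geometries the more reliable ωB97M-V/def2-TZVP gives this step a reaction energy of -12.2 kcal/mol.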